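In the step `CCC[C:7]#[N+:6][CH-:5]/[C:4](C)=[N:9]/CC>>CCC[c:7]1[n:6][cH:5][c:4](C)[n:9]1CC`, how much of the new ring bond exists when the transition state is passed? The step drawn here, read from left to right, is a ring closure of a C-imidoyl nitrile ylide to an imidazole. The reacting chain runs C7, N6, C5, C4, N9. C7 carries a propyl group and stands in a triple bond to N6, which bears the formal positive charge. N6 is attached to C5, which carries one hydrogen and the formal negative charge. C5 is attached to C4, which holds a methyl group and a double bond to N9, and N9 carries an ethyl group. The two ends of the chain are C7 and N9. As drawn, one bond forms, C7-N9, and nothing breaks. The product is a five-membered ring, and the formal charges are gone from its drawing. The drawing changes around the ring as well: C5-C4 rises to a double bond, C4-N9 drops to a single bond, and C7-N6, drawn triple on the left, is drawn double on the right.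

How close do C7 and N9 stand at the transition state? How far has the bonding along the chain shifted by then? What happens to the charges on the two closing atoms? For the gap across the closing ring, the calculation finds a C7-N9 distance of 2.66 Å at the transition state, next to a C7-N9 distance of 1.38 Å at the product end of the path. Here the charges are IAO charges and the bond orders are of Wiberg's kind, in the IAO basis, at B3LYP-D3(BJ)/def2-SVP. On that scale, C7-N9 has covered 7% of the way to its product bond order at the transition state, with C7-N9 with a bond order of 0.17. Along the chain stand C5-C4 with a bond order of 1.16, C7-N6 with a bond order of 2.09 and C4-N9 with a bond order of 1.70. At the nitrogen end, the path runs from a charge of -0.34 e on N9 at the reactant end of the path to a charge of -0.35 e on N9 at the transition state. At the carbon end, it runs from a charge of 0.03 e on C7 at the reactant end of the path to a charge of 0.08 e on C7 at the transition state. This is an early transition state.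

How high is the climb to this point, and where does the step end? The setting, unless another is named: free energy (harmonic, 1 atm), B3LYP-D3(BJ)/def2-TZVP//B3LYP-D3(BJ)/def2-SVP, the gas phase, with a barrier measured from the minimum at the reactant end of the path. The calculation gives a barrier of 2.5 kcal/mol at B3LYP-D3(BJ)/def2-TZVP//B3LYP-D3(BJ)/def2-SVP in the gas phase, in free energy (harmonic, 1 atm), above the minimum at the reactant end of the path. For the finished ring, the computed figure is a reaction energy of -52.1 kcal/mol at B3LYP-D3(BJ)/def2-TZVP//B3LYP-D3(BJ)/def2-SVP in the gas phase, in free energy (harmonic, 1 atm), between the minima at the two ends of the path. For steps of this kind the more reliable ωB97M-V/def2-TZVP puts the reaction energy about 10 kcal/mol lower than B3LYP-D3(BJ)/def2-TZVP does, which would make it about -62 kcal/mol in free energy for this step.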